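The bonds to be made and broken can be read from the drawing: `C[C:7]#[N+:5][CH2-:1].C[C:9]#[C:4]c1ccccc1Cl>>C[C:7]1=[N:5][CH2:1][C:9](C)=[C:4]1c1ccccc1Cl`. As drawn, from left to right, this step is a 1,3-dipolar cycloaddition of a nitrile ylide to an alkyne. Two bonds have to form, C7-C4 and C1-C9, and no bond is drawn as breaking outright. The ylide offers three reacting atoms in a chain. C1 is a methylene carbon with the formal negative charge, N5 carries the formal positive charge, and C7 is triple-bonded to N5 and bears a methyl group. The alkyne has its triple bond between C9 and C4. C9 bears a methyl group, and C4 bears a benzene ring with a chlorine on the ring carbon next to the point of attachment. Each partner has two different ends, and the drawing pairs them one way: the methylene carbon C1 is joined to the methyl-bearing C9, and C7 to the aryl-bearing C4. The product is a neutral five-membered ring of C7, N5, C1, C9 and C4, with a double bond now between C4 and C9, another from C7 to N5, and C1 as the ring methylene.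

One level throughout, B3LYP-D3(BJ)/def2-SVP, geometries and harmonic frequencies included; 298.15 K, ideal gases at 1 atm each; in this class two molecules meet at the saddle point; each barrier is taken from the separated molecules. To the electronic barrier are added the changes in zero-point energy and thermal enthalpy and the entropy term, which is minus the temperature times the change in entropy. +13.9 kcal/mol: that is the correction of this step, whose barrier is 3.9 kcal/mol in electronic energy and 17.8 kcal/mol in free energy. By itself the entropy term is +13.4 kcal/mol: two molecules that moved freely are one unit at the saddle point, and that motion is now vibration. The class is counted over 167 steps: their median correction is +12.6 kcal/mol, and four in five of them fall between +11.6 kcal/mol and +13.7 kcal/mol; the step told here lies over that range. With 12.6 kcal/mol added, the electronic barrier met the barrier in free energy within 1.1 kcal/mol in at least four of five counted steps; the same serves for a further step of the class. Tried on this step: 3.9 kcal/mol and 12.6 kcal/mol add up to 16.5 kcal/mol; the calculation gives 17.8 kcal/mol: 1.3 kcal/mol off, outside the margin.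

How often such an estimate holds was counted on some computed cases of the class; for further cases it may hold less often.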